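In the reaction as drawn, `CC(C)[C@]1(C)C[C@H:6]2[CH:4]=[CH:3][C@@H:7]1[C:9](=O)[O:5]2>>O=[C:9]=[O:5].CC(C)[C@]1(C)C[CH:6]=[CH:4][CH:3]=[CH:7]1`, the bridgehead carbons C6 and C7 each carry one hydrogen, and the alkyl groups of the reactant stand on the ring carbon next to C7, a quaternary centre with one methyl group and one isopropyl group. As drawn, from left to right, this step is a retro-Diels-Alder loss of carbon dioxide from the bicyclic adduct of a 2-pyrone and an alkene. C6 is bonded to O5, to C4 and to a methylene group, and this methylene group links it to the quaternary centre. C7 is bonded to C9, to C3 and to the quaternary centre. C3 and C4 are the two alkene carbons of the reactant, each with one hydrogen and with no substituent. C9 is the carbonyl carbon of the ester group, bonded to C7, to O5 and to its carbonyl oxygen, and it carries no hydrogen. O5 is the ring oxygen of that ester group, joined to C9 and C6. Three bridges of two atoms each run between C6 and C7: C4 with C3, O5 with C9, and the methylene group with the quaternary centre. Every ring of the bicycle as drawn is six-membered. Two bonds break, C7-C9 and C6-O5. The drawing shows no new bond between atoms that were unbonded in the reactant. C9 and O5 leave with the carbonyl oxygen as carbon dioxide, `O=[C:9]=[O:5]`, and O5-C9 rises to a double bond. In the carbocycle that stays, C7-C3 rises to a double bond, C4-C6 rises to a double bond, and C3-C4 drops to a single bond. That carbocycle is the second product, `CC(C)[C@@]1(C)[CH:7]=[CH:3][CH:4]=[CH:6]C1`. Its ring is six-membered and holds two double bonds. The methyl and isopropyl groups stay on the quaternary centre, which remains a stereocentre and stands next to the alkene carbon C7. C6 and C7, drawn as stereocentres in the reactant, are alkene carbons in the product, each with its one hydrogen. Energies are electronic, at B3LYP-D3(BJ)/def2-SVP in the gas phase, counted from the minimum at the reactant end of the path; how far a bond has come means the share made of its change in Wiberg bond order between the path's two ends. 31.2 kcal/mol up to the saddle point, -6.6 kcal/mol from end to end of the path. At the saddle point C7-C9 measures 1.76 Å (bond order 0.61) and C6-O5 measures 2.23 Å (bond order 0.25). On the mean the two breaking bonds have come 54% of their way at the saddle point; the 246 steps of its class computed alike show a median of 54%, eight of ten between 53% and 55%: this step lies at that median. Of these steps the half with a reaction energy of -9.5 kcal/mol or under has its saddle points at a median of 54%, the other half at 54%: within a point of each other: in this class the two halves do not part; this step is of the less downhill half. Three classes, computed alike and ordered by their median reaction energies, each with that median and, behind it, the median of how far the bonds have come at its saddle points: 259 steps of the kind a loss of carbon dioxide from a dioxazolone to an isocyanate (the Lossen type): -46.1 kcal/mol, 45%; this step's own class, 246 steps: -9.5 kcal/mol, 54%; 218 steps of the kind a [1,5]-sigmatropic shift of a silyl group around a cyclopentadiene ring: +1.8 kcal/mol, 51%. Of every 100 steps of this step's class 0 have the bond in C7-C9's place further along at the saddle point, 100 the one in C6-O5's place, and in 0 the two are level or no call can be made; in this step C6-O5 is the further along. In this step's class the bonds have come within one point of the class's median in eight of ten or more of the steps: so much to allow for on a next step of the class.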